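`Fc1cc(F)cc([C@@H:5]2[CH2:7][CH:2]=[N:6]2)c1>>Fc1cc(F)cc(/[CH:5]=[N:6]/[CH:2]=[CH2:7])c1`

`Fc1ccc([C@@H:5]2[CH2:7][CH:2]=[N:6]2)cc1>>Fc1ccc(/[CH:5]=[N:6]/[CH:2]=[CH2:7])cc1`

Read from left to right, both reactions drawn here are of one class: each is a four-electron ring opening of a 1-azetine.

The single change between the two structures is on the aryl ring: the 3,5-difluorophenyl member has a fluorine at each of the two meta positions, and the 4-fluorophenyl member has one fluorine at the para position, both counted from the ring carbon bonded to C5. Everything else in the two drawings is the same. Each starting material is a four-membered ring of C5, C7, C2 and N6, with a double bond between C2 and N6 and a methylene at C7. C5 carries one hydrogen and the aryl ring, and it is a stereocentre as drawn. The ring opens at C7-C5, which breaks, and no bond forms. In the same step, C2-N6 drops to a single bond, while N6-C5 and C7-C2 each rise to a double bond. The aryl ring is bonded directly to C5, an atom that loses a bond. The fluorines stand on ring carbons that take no part in the bond changes as drawn. Each product is an open-chain imine: the aryl ring stays on C5, and N6 carries a vinyl group made of C2 and C7. The drawing places the aryl ring and C2 on opposite sides of N6-C5.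

Either member's barrier starts from the reactant at its lowest located minimum; both levels use one set of geometries, optimised at B3LYP-D3(BJ)/def2-SVP; electronic energy and the gas phase apply to every barrier here; two barriers that lie 1.0 kcal/mol or less apart count as too close to call.

At B3LYP-D3(BJ)/def2-SVP one finds a barrier of 26.6 kcal/mol for the 3,5-difluorophenyl member and of 25.5 kcal/mol for the 4-fluorophenyl member: the two lie 1.1 kcal/mol apart, and the 4-fluorophenyl member has the lower barrier.

The 3,5-difluorophenyl member's barrier stands at 25.2 kcal/mol and the 4-fluorophenyl member's at 24.0 kcal/mol at B3LYP-D3(BJ)/def2-TZVP: the 4-fluorophenyl member has the lower barrier, by 1.2 kcal/mol.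

The barriers move by -1.4 kcal/mol for the 3,5-difluorophenyl member and by -1.5 kcal/mol for the 4-fluorophenyl member between B3LYP-D3(BJ)/def2-SVP and B3LYP-D3(BJ)/def2-TZVP: the gap (the 4-fluorophenyl member's barrier less the 3,5-difluorophenyl member's) goes from -1.1 kcal/mol to -1.2 kcal/mol and so moves by 0.1 kcal/mol.

Taking the counted pairs of the class together, 399 pairs of 336 reactions, by size, the median move is 1.3 kcal/mol for a barrier and 0.3 kcal/mol for a gap, and eight gaps of ten move by 1.0 kcal/mol or less; of the 266 pairs whose gap is called at B3LYP-D3(BJ)/def2-SVP, the order at B3LYP-D3(BJ)/def2-TZVP is the same in 243, the reverse in none and too close to call in 23; this pair is one of those counted.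

Where a further pair of the class comes in, the gap at B3LYP-D3(BJ)/def2-SVP carries over to B3LYP-D3(BJ)/def2-TZVP as it is, within 1.0 kcal/mol in eight cases of ten; a single barrier is another matter: its median move, 1.3 kcal/mol, is at least twice the gap's, 0.3 kcal/mol; the 1.0 kcal/mol comes from the spread of the gaps' moves and says nothing of the error of either level.

The gap of this pair moves by 0.1 kcal/mol, which lies within the 1.0 kcal/mol that covers eight cases of ten; and the order stands: the lower barrier is the 4-fluorophenyl member's at B3LYP-D3(BJ)/def2-SVP and at B3LYP-D3(BJ)/def2-TZVP.

How often such an estimate holds was counted on some computed cases of the class; for further cases it may hold less often.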